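The structure `Brc1c[c:3]([C:6]([N:7]2[CH2:5]CC[C:2]32CCN(C)CC3)=[O:1])[cH:4]cc1` is read here from its methyl group. That group sits on the nitrogen of a piperidine ring, and the carbon opposite that nitrogen, C2, is a spiro centre shared with a pyrrolidine ring. Around the pyrrolidine ring the path runs through two methylene groups to a third, C5, and then to N7, which is bonded to both C5 and C2. N7 carries the carbonyl carbon C6 with its oxygen O1. Beyond C6 stands C3 of a benzene ring, with the ring methine C4 beside it and a bromine meta to C3. The motion is a rotation about the carbon-nitrogen bond in a tertiary amide. The axis is C6-N7, with the spiro carbon C2 on one flank of N7 and the methylene C5 on the other. Both geometries and energies were produced by OrbMol v2, which is a neural network potential.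

The drawing leaves several matters open. Which group on N7 lies on the side of O1 at each end of the motion? How far does C6-N7 stretch on the way up, and does N7 stay in the plane of its three bonds? Does the benzene ring stay still while the amide turns? What energy separates the two ends, and what barrier lies between them?

The side of O1 is held by C2 at the outset and by C5 at the finish. The torsion angle O1-C6-N7-C5 goes from about 170° at the outset to 68° at the top and to about 0° at the finish. The torsion angle O1-C6-N7-C2 reads -60° at the top, against about 0° at the outset and about 165° at the finish. At the top both groups on N7 lean toward O1, one on each face of the carbonyl plane. At the top C6-N7 is 1.43 Å; it is 1.35 Å at the outset and 1.36 Å at the finish. The sum of the three bond angles at N7 reads about 340° at the top, against 359° at the outset and 359° at the finish. The group joined through C6-C3 turns as well: the tilt about C6-C3, counted from flat, goes from about 55° at the outset to about 0° at the top and to about 65° at the finish. C6-C3 is 1.50 Å at all three points. OrbMol v2 was built to copy ωB97M-V in def2-TZVPD. The energies follow along the same path. Barriers count from the first minimum, in gas-phase electronic energy, unless noted. The motion crosses a 14.3 kcal/mol barrier in electronic energy. One starting conformer lies behind the barrier. The turn also carries a barrier of 14.0 kcal/mol in free energy (298 K, one atmosphere, Grimme's treatment of low modes), beside 11.9 kcal/mol in electronic energy for the reverse step. The end lies 2.4 kcal/mol above the start in electronic energy. The free energy of the step at 298 K comes to 2.5 kcal/mol. Only one of the two paths over the top was computed.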